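`C/[C:5]([C:8]#N)=[C:7](\C)[CH:4]=O`

What has to be known here, and what can simply be read off the drawing? Start with the ring of four atoms in which the bonds change: C5, C7, C4 and C8. In the reactant `C/[C:5]([C:8]#N)=[C:7](\C)[CH:4]=O` three sides of that ring are already bonds. C5 and C7 are joined by the double bond, and each of them bears a methyl group. C5 holds the cyano carbon C8, and C7 holds the aldehyde carbon C4. The fourth side, C4-C8, is open.

The products are `C[C:5]#[C:7]C` and `N#[C:8][CH:4]=O`. Reading from one drawing to the other, C4-C8 forms, C7-C4 breaks, C5-C8 breaks, and the link between C7 and C5 goes from double to triple. The whole change is `C/[C:5]([C:8]#N)=[C:7](\C)[CH:4]=O>>C[C:5]#[C:7]C.N#[C:8][CH:4]=O`.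

The drawings leave several things unsettled. How high is the barrier? Where along the path does the transition state lie? Do the two breaking bonds go as a pair, or one after the other? Does the path pause anywhere?

Two conventions are needed to read any answer. On the quantities that describe bonding, charges are IAO charges and bond orders are Wiberg bond orders in the IAO basis. On the energies, energies are given in electronic energy at B3LYP-D3(BJ)/def2-SVP in the gas phase, unless something else is named, and a barrier is counted from the minimum at the reactant end of the path.

Now walk the path from the reactant end. The thing to check at a point on the way up is the open side of the ring and the two bonds that hold the cyano and aldehyde carbons to the alkene. There, 26% into the stretch of the path in which the bonds change, the electronic energy at B3LYP-D3(BJ)/def2-SVP in the gas phase stands at 51.0 kcal/mol above the minimum at the reactant end of the path; C4-C8 is 2.06 Å long (bond order 0.15), C7-C4 is 1.52 Å long (0.92), C5-C8 is 1.66 Å long (0.91).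

Next comes the question of the top. Located on the same scale, the transition state comes at 57% of the stretch of the path in which the bonds change. A sceptic asks how that position is to be classed, and judged by how far the bond changes have come, the transition state is central. The height of the saddle point comes out as a barrier of 93.7 kcal/mol in electronic energy above the minimum at the reactant end of the path at B3LYP-D3(BJ)/def2-SVP in the gas phase. Does that number depend on the method that supplied the geometry? A single-point energy on the same geometry yields a barrier of 94.0 kcal/mol in electronic energy above the minimum at the reactant end of the path at ωB97M-V/def2-TZVP//B3LYP-D3(BJ)/def2-SVP in the gas phase.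

The sequence of the two breaking bonds is still open. In the computed path, along the path C5-C8 changes before C7-C4. The same question can be put to the new bond and the aldehyde carbon's old one, and along the path C4-C8 changes before C7-C4. As for a pause on the way, the path has a single stage.

What remains is to look at the product end, where the cyano carbon and the aldehyde carbon are to be found on each other and the four-carbon chain stands alone. There, 100% into the stretch of the path in which the bonds change, the electronic energy at B3LYP-D3(BJ)/def2-SVP in the gas phase stands at 60.2 kcal/mol above the minimum at the reactant end of the path; C4-C8 is 1.49 Å long (bond order 0.98), C7-C4 is 2.25 Å long (0.13), C5-C8 is 2.56 Å long (0.02).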